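All right, let us stand at the board and read what the drawing offers. Here is the step: `CC(=O)/[CH:7]=[N+:6](\C)[CH2-:8].C/[CH:9]=[CH:5]/CC#N>>CC(=O)[C@@H:7]1[N:6](C)[CH2:8][C@@H:5](CC#N)[C@@H:9]1C`.

Take the left-hand molecule, `[CH2-:8]/[N+:6](C)=[CH:7]/C(C)=O`. C7 carries an acetyl group and one hydrogen, and it has a double bond to N6. N6 carries a methyl group and the formal positive charge. C8 is a methylene end, bonded to N6, and it holds the formal negative charge. Now the other molecule, `C/[CH:9]=[CH:5]/CC#N`. Its double bond joins C9 and C5. C9 carries a methyl group, and C5 carries a methylene that leads on to the cyano group. So each carbon of the alkene has one substituent.

As drawn, from left to right, this step is a 1,3-dipolar cycloaddition of an azomethine ylide to an alkene.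

Reading across the arrow, the labels tell us what has to happen. C7-C9 forms, C8-C5 forms, and C9-C5 and C7-N6 each drop to a single bond. The product as drawn holds a five-membered ring, made of one nitrogen and four carbons. In that ring N6 keeps its methyl group, the acetyl group stays on C7, the methyl group stays on C9 and the cyanomethyl group stays on C5. Neither formal charge remains. The drawing takes us this far; the path itself comes from the calculation.

From here on we lean on that calculation, and energies are given in electronic energy at B3LYP-D3(BJ)/def2-SVP in the gas phase and a barrier is counted from the complex of the two partners, unless something else is named. Also, the bond orders are of Wiberg's kind, in the IAO basis and the charges are IAO charges. Along the path the bonds change in one stage.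

Where along that stretch does the transition state lie? 45% of the stretch of the path in which the bonds change lies before the transition state. There we look at C7-C9 and C8-C5: 45% of the way along the stretch of the path in which the bonds change, the electronic energy at B3LYP-D3(BJ)/def2-SVP in the gas phase lies 9.9 kcal/mol above the complex of the two partners; C7-C9 measures 2.44 Å (bond order 0.27), C8-C5 measures 2.26 Å (0.36).

How high is that climb? The calculation has a 9.9 kcal/mol barrier in electronic energy above the complex of the two partners at B3LYP-D3(BJ)/def2-SVP in the gas phase. Beside it stands a 12.1 kcal/mol barrier in electronic energy above the complex of the two partners at ωB97M-V/def2-TZVP//B3LYP-D3(BJ)/def2-SVP in the gas phase. At that saddle point the shape is endo, with methyl as the reference group on the alkene, and s-cis for the carbonyl group on C7.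

How far have the bond changes come at the transition state? Judged by how far the bond changes have come at the transition state, 33% on average (under 40% early, over 60% late), the transition state is early; the per cent of the stretch says where it lies on the way, which is another measure.

Then we look again at C7-C9 and C8-C5: 97% of the way along the stretch of the path in which the bonds change, the electronic energy at B3LYP-D3(BJ)/def2-SVP in the gas phase lies 24.5 kcal/mol below the complex of the two partners; C7-C9 measures 1.79 Å (bond order 0.83), C8-C5 measures 1.61 Å (0.94).

At 97% of that stretch the path is not yet at its end: the energy there lies 11.2 kcal/mol above the minimum at the product end of the path. For the whole step the calculation finds a reaction energy that comes to -35.7 kcal/mol in electronic energy between the minima at the two ends of the path at B3LYP-D3(BJ)/def2-SVP in the gas phase. B3LYP-D3(BJ)/def2-SVP puts this step's reaction energy too high: on the same geometries ωB97M-V/def2-TZVP gives -45.4 kcal/mol.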